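How high is the barrier for this one step? I write it down: `c1(Cc2nc(C)c[n:1]c2)c2ccccc2[nH]c1.C[CH2:4][Br:3]>>c12ccccc1[nH]cc2Cc1c[n+:1](cc(n1)C)[CH2:4]C.[Br-:3]`. I read the left side. The substrate has a six-membered ring with two nitrogens in it. That ring carries a methyl group and a methylene link to an indole. The reacting nitrogen is N1. Both ring carbons next to N1 carry a hydrogen. The methyl group and the methylene link each sit on a carbon bonded to the other ring nitrogen. The bromoethane has C4 as its methylene carbon, with Br3 on it and a methyl group beside it.

Now the right side. N1 carries an ethyl group and a formal positive charge. Bromide is a separate anion. One bond forms: N1-C4. One bond breaks: C4-Br3. The step is a substitution of halide by a pyridine-type ring nitrogen.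

That gives me my questions. How long are the two bonds at the saddle point? What angle do N1, C4 and Br3 make there? Which partner gives up electrons?

I take the lengths. The reactant has C4-Br3 at 1.96 Å at the path's reactant end. The product has N1-C4 at 1.49 Å in the path's last minimum. The saddle point has 1.95 Å for N1-C4 and 2.55 Å for C4-Br3 in the transition structure. For the angle I note N1-C4-Br3 at 163° at the transition state.

Lengths are one measure. I want a second one, for the bonding itself: bond orders (Wiberg) and charges come from GFN2-xTB. At the transition state I see N1-C4 with a bond order of 0.37 at the transition state and C4-Br3 with a bond order of 0.49. Now the electrons. In the calculation, the substrate has given up charge at the saddle point, and the bromoethane has taken up charge at the saddle point.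

That leaves my opening question. The neural network potential OrbMol v2 supplied energies and geometries. For the energy, the measure is gas-phase electronic energy, from the isolated molecules, where nothing else is named. The step has a barrier that comes to 29.6 kcal/mol. The path began from one starting conformer. The potential was built to copy ωB97M-V with def2-TZVPD.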